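A: All the forecaster could see was the drawn step with its changing bonds marked, plus the name of the method and the medium; it saw no number of the calculation. The step as drawn: `c1ccc(O/[CH:4]=[CH:2]\[O:7][CH2:9][C:6]#[CH:1])cc1>>c1ccc(O[C@@H:4]([CH:1]=[C:6]=[CH2:9])[CH:2]=[O:7])cc1`.

B: What sort of step is that?

A: The step drawn here, read from left to right, is a propargyl Claisen-type [3,3]-sigmatropic rearrangement to an allene.

B: Read me the atoms.

A: C4 carries the phenoxy group and is double-bonded to C2. C2 carries O7, and O7 carries the methylene carbon C9. C9 is joined to C6, and C6 is triple-bonded to the terminal carbon C1. C4-C1 forms and O7-C9 breaks. C2-O7 rises to a double bond and C4-C2 drops to a single bond. The product has an aldehyde at C2. C9-C6 rises to a double bond, and C1, C6 and C9 end up as the allene. The six atoms C4, C2, O7, C9, C6 and C1 close a ring at the transition state.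

B: What did the forecaster make of the height of the climb?

A: It thought the phenoxy group on C4 would help. It argued that a donor there should stabilise the partial positive character it expected at that carbon as the carbon-oxygen bond loosened, but that mistakes the usual Claisen polarity, in which C4 belongs to the enolate-like, partly negative fragment. From its premise, the forecaster reasoned that the donor would lower the barrier somewhat.

B: Anything against that?

A: The cis placement on the enol ether would force the group into a pseudoaxial site, and that should cost a little. The linear propargyl end was thought to raise the barrier slightly. The forecaster concluded that one figure should come from balancing these effects.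

B: And the geometry?

A: The forecaster reasoned that bond breaking would run ahead of bond forming. It expected a stretched carbon-oxygen bond and a new carbon-carbon bond that would still be long.

B: Early or late?

A: The forecaster argued that a strong carbonyl would replace an enol ether and make the step exergonic. It expected the bonding changes to be well balanced at the saddle point. It concluded that the transition state should be central.

B: Now the calculation. How high is the climb?

A: Energies are given in free energy (low modes after Grimme, 1 atm) at ωB97M-V/def2-TZVP//B3LYP-D3(BJ)/def2-SVP in the gas phase, unless something else is named, and a barrier is counted from the reactant at its lowest located minimum. The calculation gives a barrier in free energy (low modes after Grimme, 1 atm) above the reactant at its lowest located minimum at ωB97M-V/def2-TZVP//B3LYP-D3(BJ)/def2-SVP in the gas phase that comes to 31.8 kcal/mol. The blind forecast of 28.0 kcal/mol for the barrier in free energy (low modes after Grimme, 1 atm) above the reactant at its lowest located minimum at ωB97M-V/def2-TZVP//B3LYP-D3(BJ)/def2-SVP in the gas phase was 3.8 kcal/mol too low.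

B: The bond that forms?

A: The optimised structures show C4-C1 measuring 1.52 Å at the product end of the path and C4-C1 measuring 2.34 Å at the transition state. The forecast of 2.25 Å for C4-C1 was 0.09 Å too short, which counts as a hit.

B: The bond that breaks?

A: The computed path has O7-C9 measuring 1.43 Å at the reactant end of the path and O7-C9 measuring 1.93 Å at the transition state. The forecast of 1.95 Å for O7-C9 was 0.02 Å too long, which counts as a hit.

B: Now the look of the transition state.

A: Charges are IAO charges and bond orders are Wiberg bond orders in the IAO basis, at B3LYP-D3(BJ)/def2-SVP. The forming and breaking bonds show C4-C1 with a bond order of 0.25 at the transition state and O7-C9 with a bond order of 0.43.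

B: The other bonds?

A: The computed set has C2-O7 with a bond order of 1.40, C4-C2 with a bond order of 1.42 and C9-C6 with a bond order of 1.41. Beside them stands C6-C1 with a bond order of 2.46.

B: And the charges on the atoms of the breaking bond?

A: They run O7 with a charge of -0.32 e at the reactant end of the path and C9 with a charge of -0.05 e, then O7 with a charge of -0.41 e at the transition state and C9 with a charge of -0.15 e.

B: How far along are the two main bonds, then?

A: C4-C1 has made 26% of its change in bond order, while O7-C9 has made 54% of its change in bond order. The two forming and breaking bonds have made 40% of their change in bond order on average. The path has a single stage, with a synchronicity of 0.65 at the transition state. The blind forecast that the transition state would be central holds: the saddle point is central.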